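Across `C[C:2]1=[CH:3][S:1][C@H:7]1c1ccco1>>C/[C:2]([CH:3]=[S:1])=[CH:7]\c1ccco1`, S1-C7 has to break. No new pair of atoms is joined. S1-C3 rises to a double bond, C2-C7 rises to a double bond, and C3-C2 drops to a single bond. The reactant carries a four-membered ring that contains one sulfur atom, and the product is open-chained at that position, with a methyl group and a furan ring as its substituents. As drawn, from left to right, this step is a four-electron ring opening of a 2H-thiete.

How high does the saddle point between these two structures lie? And how does the quoted number depend on the kind of energy, on the level of theory and on the medium? Unless the sentence names something else, read every energy as electronic energy at ωB97M-V/def2-TZVP on geometries from B3LYP-D3(BJ)/def2-SVP in the gas phase and every barrier as measured from the reactant at its lowest located minimum. On that footing, the step faces a 22.6 kcal/mol barrier at ωB97M-V/def2-TZVP//B3LYP-D3(BJ)/def2-SVP in the gas phase, in electronic energy, above the reactant at its lowest located minimum.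

The bare electronic energy is the starting point for the other kinds of energy. Zero-point energy is the energy of vibration that a molecule retains even at absolute zero. With this term included, the step shows a 21.9 kcal/mol barrier at ωB97M-V/def2-TZVP//B3LYP-D3(BJ)/def2-SVP in the gas phase, in electronic energy with zero-point energy, above the reactant at its lowest located minimum. Enthalpy, the next kind of energy, gives a 21.7 kcal/mol barrier at ωB97M-V/def2-TZVP//B3LYP-D3(BJ)/def2-SVP in the gas phase, in enthalpy, above the reactant at its lowest located minimum. Passing to free energy gives a 22.1 kcal/mol barrier at ωB97M-V/def2-TZVP//B3LYP-D3(BJ)/def2-SVP in the gas phase, in free energy (harmonic, 1 atm), above the reactant at its lowest located minimum. The other standard state gives a 22.1 kcal/mol barrier at ωB97M-V/def2-TZVP//B3LYP-D3(BJ)/def2-SVP in the gas phase, in free energy (harmonic, 1 M), above the reactant at its lowest located minimum. The treatment of low modes yields a 22.0 kcal/mol barrier at ωB97M-V/def2-TZVP//B3LYP-D3(BJ)/def2-SVP in the gas phase, in free energy (low modes after Grimme, 1 atm), above the reactant at its lowest located minimum, and its counterpart at the other standard state is a 22.0 kcal/mol barrier at ωB97M-V/def2-TZVP//B3LYP-D3(BJ)/def2-SVP in the gas phase, in free energy (low modes after Grimme, 1 M), above the reactant at its lowest located minimum. For comparison, going from electronic energy to free energy (low modes after Grimme, 1 atm) at B3LYP-D3(BJ)/def2-SVP in the gas phase moves the barrier, counted from the reactant at its lowest located minimum, by 0.6 kcal/mol: the two values count as about the same.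

The next question concerns the level of theory, with the structures held in place. Keeping the structures of the saddle point and of the minima on both sides as B3LYP-D3(BJ)/def2-SVP gave them, the barrier in electronic energy above the reactant at its lowest located minimum in the gas phase is 13.8 kcal/mol at B3LYP-D3(BJ)/def2-SVP, 12.6 kcal/mol at B3LYP-D3(BJ)/6-31G(d), 18.0 kcal/mol at PBE0-D3(BJ)/def2-SVP, 21.5 kcal/mol at ωB97X-D/def2-SVP and 22.6 kcal/mol at ωB97M-V/def2-TZVP. Relative to the level of the geometries, in electronic energy in the gas phase, the change from B3LYP-D3(BJ)/def2-SVP to B3LYP-D3(BJ)/6-31G(d)//B3LYP-D3(BJ)/def2-SVP lowers the barrier, counted from the reactant at its lowest located minimum, by 1.2 kcal/mol. Likewise, in electronic energy in the gas phase, the change from B3LYP-D3(BJ)/def2-SVP to PBE0-D3(BJ)/def2-SVP//B3LYP-D3(BJ)/def2-SVP raises the barrier, counted from the reactant at its lowest located minimum, by 4.2 kcal/mol. In the same way, in electronic energy in the gas phase, the change from B3LYP-D3(BJ)/def2-SVP to ωB97X-D/def2-SVP//B3LYP-D3(BJ)/def2-SVP raises the barrier, counted from the reactant at its lowest located minimum, by 7.7 kcal/mol.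

The last question is the medium, put with two continuum models for each of two solvents. Going from the gas phase to a conductor-like polarizable continuum model of toluene at B3LYP-D3(BJ)/def2-SVP, in electronic energy, lowers the barrier, counted from the reactant at its lowest located minimum, by 1.3 kcal/mol, and going from the gas phase to the SMD (solvation model based on density) continuum model of toluene at B3LYP-D3(BJ)/def2-SVP, in electronic energy, lowers the barrier, counted from the reactant at its lowest located minimum, by 1.4 kcal/mol. For the second solvent, going from the gas phase to a conductor-like polarizable continuum model of acetonitrile at B3LYP-D3(BJ)/def2-SVP, in electronic energy, lowers the barrier, counted from the reactant at its lowest located minimum, by 2.7 kcal/mol, and going from the gas phase to the SMD (solvation model based on density) continuum model of acetonitrile at B3LYP-D3(BJ)/def2-SVP, in electronic energy, lowers the barrier, counted from the reactant at its lowest located minimum, by 2.6 kcal/mol.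

Where does the step lead? The calculation finds a reaction energy of -12.9 kcal/mol at B3LYP-D3(BJ)/def2-SVP in the gas phase, in electronic energy, between the minima at the two ends of the path. The step shows a reaction energy of -4.0 kcal/mol at ωB97M-V/def2-TZVP//B3LYP-D3(BJ)/def2-SVP in the gas phase, in electronic energy, between the minima at the two ends of the path.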